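Notes to self on two reactions, the bromo member first, then the trifluoromethyl member: `C[C:3]1=[C:8](Br)[C@@:2]2(C(F)(F)F)[C:11](=O)[O:10][C@@H:4]1[CH:9]=[CH:6]2>>O=[C:11]=[O:10].C[c:3]1[cH:4][cH:9][cH:6][c:2](C(F)(F)F)[c:8]1Br` and `C[C:3]1=[C:8](C(F)(F)F)[C@@:2]2(C(F)(F)F)[C:11](=O)[O:10][C@@H:4]1[CH:9]=[CH:6]2>>O=[C:11]=[O:10].C[c:3]1[cH:4][cH:9][cH:6][c:2](C(F)(F)F)[c:8]1C(F)(F)F`.

Read from left to right, both reactions drawn here are of one class: each is a retro-Diels-Alder loss of carbon dioxide from the bicyclic adduct of a 2-pyrone and an alkyne.

What stays the same in both: the reactant is a bicyclic lactone with two bridgeheads, C2 and C4, joined by three two-atom bridges. One bridge is C6 and C9, drawn with a double bond between them and one hydrogen on each. Another is C8 and C3, also drawn with a double bond, with C8 bonded to C2 and C3 bonded to C4. The third is the lactone bridge: C11, the carbonyl carbon, is bonded to C2, and the ring oxygen O10 is bonded to C4. C2 carries a trifluoromethyl group, C3 a methyl group and C4 one hydrogen.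

Two bonds break, C2-C11 and C4-O10, and the drawing joins no atoms that were apart. The one thing changed is the group on C8: bromine in the bromo member, a trifluoromethyl group in the trifluoromethyl member. Neither breaking bond touches C8, but C8 is bonded directly to C2, so the group sits next to a reacting atom. C11 leaves with O10 and its carbonyl oxygen as carbon dioxide, the same in both. The other product is a benzene ring built from C2, C8, C3, C4, C9 and C6, with hydrogens on C4, C9 and C6, the methyl group on C3, the trifluoromethyl group on C2 and the varied group on C8.

No lower barrier is named where the two lie within 1.0 kcal/mol; the geometries come from the gas phase for both media; the numbers compared are electronic energies at B3LYP-D3(BJ)/def2-SVP; the two barriers have the same kind of zero: the reactant at its lowest located minimum.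

In the gas phase the calculation gives 15.9 kcal/mol for the bromo member and 16.9 kcal/mol for the trifluoromethyl member; the gap, 1.0 kcal/mol, is too close to call.

In a conductor-like polarizable continuum model of toluene, the bromo member has a barrier of 15.6 kcal/mol and the trifluoromethyl member one of 16.7 kcal/mol: the two lie 1.1 kcal/mol apart, and the bromo member has the lower barrier.

The change from the gas phase to the conductor-like model of toluene moves the bromo member's barrier by -0.3 kcal/mol and the trifluoromethyl member's by -0.2 kcal/mol; the gap, the trifluoromethyl member's barrier less the bromo member's, goes from +1.0 kcal/mol to +1.1 kcal/mol: a move of 0.1 kcal/mol.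

Taking the counted pairs of the class together, 329 pairs of 247 reactions, by size, the median move is 0.5 kcal/mol for a barrier and 0.2 kcal/mol for a gap, and eight gaps of ten move by 0.4 kcal/mol or less; where the gap is called in the gas phase, in 129 pairs, the order holds in the conductor-like model of toluene in 115, turns in none and is too close to call in 14; the class's count takes in this pair too.

As for a further pair of this class, the gap in the gas phase carries over to the conductor-like model of toluene as it is, within 0.4 kcal/mol in eight cases of ten; the barriers themselves move at least twice as far: 0.5 kcal/mol in the median against 0.2 kcal/mol; the 0.4 kcal/mol comes from the spread of the gaps' moves and says nothing of the error of the continuum model.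

This pair's own move of the gap, 0.1 kcal/mol, lies within the 0.4 kcal/mol that covers eight cases of ten; the order of the two is too close to call in the gas phase and called in the conductor-like model of toluene, with the bromo member the lower.

How often such an estimate holds was counted on some computed cases of the class; for further cases it may hold less often.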